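`O=S(=O)(c1ccccc1)[N:9]=[N+:3]=[N-:7].O=C[CH:6]=[CH2:5]`

Let us draw the ring of atoms in which the bonds change: five atoms, N9, N3 and N7 of the azide and C6 and C5 of the alkene. On the board the whole step stands as `O=S(=O)(c1ccccc1)[N:9]=[N+:3]=[N-:7].O=C[CH:6]=[CH2:5]>>O=C[C@@H:6]1[N:9](S(=O)(=O)c2ccccc2)[N:3]=[N:7][CH2:5]1`. The step drawn here, read from left to right, is a 1,3-dipolar cycloaddition of an azide to an alkene.

We take the partners one at a time. In `O=S(=O)(c1ccccc1)[N:9]=[N+:3]=[N-:7]` the phenylsulfonyl group is bonded to N9, N3 is the middle nitrogen, and N7 is the terminal one with the formal negative charge. In `O=C[CH:6]=[CH2:5]` C6 carries the carbonyl group and C5 is the methylene end.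

Now the product, `O=C[C@@H:6]1[N:9](S(=O)(=O)c2ccccc2)[N:3]=[N:7][CH2:5]1`. Here N9 is bonded to C6, and N7 is bonded to C5. Two bonds form: N9-C6 and N7-C5. C6-C5 drops to a single bond, and N9-N3 drops to a single bond. N9 keeps its phenylsulfonyl group and C6 keeps its carbonyl group, both now as substituents on the ring.

The calculation has the transition state in the s-cis shape: the oxygen of the carbonyl group on C6 stands on the same side of its bond to C6 as the double bond C6-C5.

We have three things to ask of the path, and two conventions to fix on the board. What follows is electronic energy at B3LYP-D3(BJ)/def2-SVP in the gas phase wherever nothing else is named, with each barrier counted from the complex of the two partners. Throughout, by bond order is meant the Wiberg bond order in the IAO basis.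

Now we walk from the reactant end, with our eyes on N9, C6, N7 and C5. Where does the transition state lie? The transition state comes at 46% of the stretch of the path in which the bonds change. How high is the barrier there? The calculation finds a barrier in electronic energy above the complex of the two partners at B3LYP-D3(BJ)/def2-SVP in the gas phase that comes to 18.6 kcal/mol. Right beside it stands a barrier in electronic energy above the complex of the two partners at ωB97M-V/def2-TZVP//B3LYP-D3(BJ)/def2-SVP in the gas phase that comes to 23.1 kcal/mol.

At that saddle point we look at the pair N9 and C6 and at the pair N7 and C5. 46% into the stretch of the path in which the bonds change, the electronic energy at B3LYP-D3(BJ)/def2-SVP in the gas phase stands at 18.6 kcal/mol above the complex of the two partners; N9-C6 is 2.18 Å long (bond order 0.29), N7-C5 is 2.00 Å long (0.45). Averaged over N9-C6 and N7-C5, how far has the change gone at the transition state? The two forming bonds have made 38% of their change in bond order at the transition state, on average: by that measure (under 40% early, over 60% late) it is early; where it lies on the way, in per cent of the stretch, is another measure. Along the path the bonds change in one stage.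

We stay with N9-C6 and N7-C5 and step on along the stretch. 76% into the stretch of the path in which the bonds change, the electronic energy at B3LYP-D3(BJ)/def2-SVP in the gas phase stands at 7.1 kcal/mol above the complex of the two partners; N9-C6 is 1.89 Å long (bond order 0.64), N7-C5 is 1.60 Å long (0.87). At 76% of that stretch the path is not yet at its end: the energy there lies 22.8 kcal/mol above the minimum at the product end of the path. The calculation gives a reaction energy of -15.7 kcal/mol in electronic energy between the minima at the two ends of the path at B3LYP-D3(BJ)/def2-SVP in the gas phase.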